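`CC1(N)NC(=O)[N:6](C)[CH:2]=[CH:5]1`

Bonds to settle for this step, N6-C5 and C2-C5, in the reaction as drawn: `CC1(N)NC(=O)[N:6](C)[CH:2]=[CH:5]1>>C[C@]1(N)NC(=O)[N@+:6]2(C)[CH-:2][C@H:5]12`. The class of this step gathers steps that start from one molecule, drawn from a public data set and recomputed at one level, in each of which, as here, a carbon-nitrogen bond forms and a carbon-carbon double bond becomes a single bond. Of a structure only the changing bonds, and which of them have an atom in common, decide on membership; 10 non-hydrogen atoms is the largest member's size. The reactant is a six-membered ring that runs through N6, C2, C5, a saturated carbon, a nitrogen bearing hydrogen and a carbonyl carbon, and back to N6. The carbonyl carbon stands between the two ring nitrogens, which makes the ring a cyclic urea. N6 carries a methyl group besides its two ring bonds. C2 and C5 each carry one hydrogen, and they are the two ends of the ring's one carbon-carbon double bond. The saturated carbon next to C5 bears a methyl group and an amino group. The reactant carries no formal charge. N6 and C5 are both bonded to C2 and have no bond to each other. In the step, N6-C5 forms across C2, and C2-C5 drops to a single bond. New in the product is a three-membered ring of N6, C2 and C5, which shares N6-C5 with a new five-membered ring holding the remaining ring atoms. N6 now bears four bonds, to the methyl group, the carbonyl carbon, C2 and C5, and a formal positive charge. C2 bears its hydrogen and a formal negative charge. C5 bears its hydrogen and three bonds to N6, C2 and the saturated carbon. The drawing gives a defined configuration at N6, at C5 and at the saturated carbon. In this class one molecule passes through the saddle point; level, geometries and harmonic frequencies: B3LYP-D3(BJ)/def2-SVP, gas phase; both barriers count from the minimum at the reactant end of the path. Zero-point energy is what a molecule's vibrations keep at absolute zero; a barrier takes in its change from starting point to saddle point. This step's barrier goes from 92.1 kcal/mol in electronic energy to 89.8 kcal/mol with zero-point energy: by -2.3 kcal/mol. The class is counted over 77 steps: their median correction is -2.0 kcal/mol, and four in five of them fall between -2.7 kcal/mol and -1.3 kcal/mol; the step told here lies inside that range. To estimate a further step of this class, take 2.0 kcal/mol off its electronic barrier and expect to be within 0.7 kcal/mol, as for at least four in five counted steps. Here: 90.1 kcal/mol with the median correction, 89.8 kcal/mol by the calculation: 0.3 kcal/mol apart, inside the margin.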